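The forecaster could see the structures and the bonds that change. It could see the level and the medium too. It could see no number of the calculation.

I start where it started. I write the step down: `CCC(=O)[C:2]1=[C:6](C#N)[C:10](=[O:9])[C:1](=[O:7])[O:4]1>>CCC(=O)[C:2]([C:6](C#N)=[C:10]=[O:9])=[O:4].[C-:1]#[O+:7]`

The step drawn here, read from left to right, is a loss of carbon monoxide from a furan-2,3-dione to an alpha-oxoketene.

I read the ring. It has five atoms: O4, C1, C10, C6 and C2. C1 sits between O4 and C10 and carries O7. C10 carries O9. C6 bears the cyano group. C2 bears the acyl group. Two bonds break, O4-C1 and C1-C10. C1 leaves with O7 as carbon monoxide, and C1-O7 rises to a triple bond. O4-C2 rises to a double bond. C10-C6 rises to a double bond as well. C6-C2 drops to a single bond.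

Now the forecast. I keep to its reasoning. The forecaster reasoned that breaking a carbon-carbon bond between two carbonyl groups and an ester-type carbon-oxygen bond in one step should cost real energy. It guessed a barrier from that cost, trimmed a little for the cyano activation. The forecaster judged C1-C10 to be the weaker of the two bonds. It expected that bond to stretch considerably because its cleavage would release the ketene. It expected O4-C1 to stretch only moderately. The forecaster pictured both bonds as substantially but not fully broken at the saddle point. It pictured the carbon monoxide as not yet free. The forecaster concluded that the transition state should be central.

Now I turn to the calculation. The saddle point carries a single imaginary frequency of 188i cm-1. Of the stretching of the two breaking bonds in the imaginary mode, C1-C10 makes up 68%.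

I take the carbon-oxygen bond next. The optimised structures have O4-C1 measuring 1.40 Å at the reactant end of the path and O4-C1 measuring 2.16 Å at the transition state. The forecast of 1.72 Å for O4-C1 came out 0.44 Å too short.

Now the carbon-carbon bond. The computed path has C1-C10 measuring 1.56 Å at the reactant end of the path and C1-C10 measuring 2.11 Å at the transition state. On this bond, the forecast of 2.05 Å for C1-C10 came out 0.06 Å too short, which counts as a hit.

I move on to energy. Unless something else is named, barriers are counted from the reactant at its lowest located minimum and given in electronic energy, in the gas phase, at ωB97M-V/def2-TZVP//B3LYP-D3(BJ)/def2-SVP. The calculation assigns the step a reaction energy that comes to 6.5 kcal/mol in electronic energy between the separate, relaxed molecules of the two sides at ωB97M-V/def2-TZVP//B3LYP-D3(BJ)/def2-SVP in the gas phase. Then the climb itself. On the geometries optimised at B3LYP-D3(BJ)/def2-SVP, the saddle point's and those of the minima on both sides, the barrier in electronic energy above the reactant at its lowest located minimum in the gas phase comes to 27.5 kcal/mol at B3LYP-D3(BJ)/def2-SVP, 24.0 kcal/mol at B3LYP-D3(BJ)/def2-TZVP, 31.3 kcal/mol at PBE0-D3(BJ)/def2-TZVP, 27.6 kcal/mol at ωB97X-D/6-311+G(d,p) and 26.2 kcal/mol at ωB97M-V/def2-TZVP. As for the height, the blind forecast of 29.0 kcal/mol for the barrier in electronic energy above the reactant at its lowest located minimum at ωB97M-V/def2-TZVP//B3LYP-D3(BJ)/def2-SVP in the gas phase came out 2.8 kcal/mol too high.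

One question remains: what does the saddle point look like? Charges are IAO charges and bond orders are Wiberg bond orders in the IAO basis, at B3LYP-D3(BJ)/def2-SVP. There the structure has an O4-C1 bond order of 0.18 at the transition state and a C1-C10 bond order of 0.33. The other bonds at that point show a C1-O7 bond order of 2.44, a C10-O9 bond order of 2.03 and a C10-C6 bond order of 1.34. On the departing carbon, the path has a charge of 0.47 e on C1 at the reactant end of the path and a charge of 0.27 e on C1 at the transition state. For the ring oxygen I note a charge of -0.30 e on O4 at the reactant end of the path and a charge of -0.39 e on O4 at the transition state.

How far have the breaking bonds come? O4-C1 stands at 81% of its change in bond order, and C1-C10 stands at 62% of its change in bond order. On average the two breaking bonds stand at 72% of their change in bond order. The blind forecast that the transition state would be central does not hold: the saddle point is late.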